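`C[C:1]1=[N+:7]([O-:4])CCC1.CC[C:6]#[C:3]C`

Two bonds have to be made here, C1-C6 and O4-C3, and none has to be cut outright in the drawing: `C[C:1]1=[N+:7]([O-:4])CCC1.CC[C:6]#[C:3]C>>CC[C:6]1=[C:3](C)[O:4][N:7]2CCC[C@@:1]21C`.

As drawn, from left to right, this step is a 1,3-dipolar cycloaddition of a nitrone to an alkyne.

Let us read the left side slowly. In `C[C:1]1=[N+:7]([O-:4])CCC1` the carbon C1 carries a methyl group and stands in a double bond to N7, and N7 carries the formal positive charge. O4 is bonded to N7 and carries the formal negative charge. C1, N7 and three methylene groups close a five-membered ring. In `CC[C:6]#[C:3]C` the triple bond joins C6, which bears an ethyl group, to C3, which bears a methyl group.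

Now the right side, `CC[C:6]1=[C:3](C)[O:4][N:7]2CCC[C@@:1]21C`. C1 has kept its methyl group and is bonded to N7, C6 and a ring methylene, so C1-N7 drops to a single bond. C6-C3 is drawn double there, with the ethyl group still on C6 and the methyl group still on C3. O4 now links C3 to N7, so C1, C6, C3, O4 and N7 make up a new five-membered ring, fused to the old one along C1-N7.

What we want from the calculation is the path between these two drawings: where the atoms stand along it, and how high it goes. We fix our terms: unless something else is named, barriers are counted from the complex of the two partners and given in electronic energy, in the gas phase, at B3LYP-D3(BJ)/def2-SVP. Throughout, the bond orders are of Wiberg's kind, in the IAO basis and the charges are IAO charges.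

Now we put our eyes on C1 and C6, and on O4 and C3. In the calculation, the point at 4% of the stretch of the path in which the bonds change has an electronic energy at B3LYP-D3(BJ)/def2-SVP in the gas phase of 11.7 kcal/mol above the complex of the two partners, with 2.63 Å for C1-C6 (bond order 0.06), 2.50 Å for O4-C3 (0.06).

Where does the transition state lie? The transition state is reached at 42% of the stretch of the path in which the bonds change.

How high does it stand? The calculation gives a barrier that comes to 20.5 kcal/mol above the complex of the two partners, in electronic energy at B3LYP-D3(BJ)/def2-SVP in the gas phase, and beside it stands a barrier that comes to 23.1 kcal/mol above the complex of the two partners, in electronic energy at ωB97M-V/def2-TZVP//B3LYP-D3(BJ)/def2-SVP in the gas phase.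

How far have the two forming bonds come at that transition state? Early or late is judged here by the bond orders: on average the two forming bonds have come 32% of their way at the transition state (early under 40%, late over 60%), which makes it early; the place on the way, in per cent of the stretch, is a second measure.

We go back to C1-C6 and O4-C3 at that same spot, where the point at 42% of the stretch of the path in which the bonds change has an electronic energy at B3LYP-D3(BJ)/def2-SVP in the gas phase of 20.5 kcal/mol above the complex of the two partners, with 2.20 Å for C1-C6 (bond order 0.33), 2.10 Å for O4-C3 (0.32).

The point at 42% of that stretch is not the path's end: its energy stands 53.3 kcal/mol above the minimum at the product end of the path. For the whole path the calculation gives a -32.8 kcal/mol reaction energy between the minima at the two ends of the path, in electronic energy at B3LYP-D3(BJ)/def2-SVP in the gas phase.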